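Which groups sit on or next to the reacting atoms? The step as drawn is `O=[N+]([O-])c1cccc([CH2:2][C:4]Cl)c1>>O=[N+]([O-])c1cccc(/[CH:2]=[CH:4]/Cl)c1`. On the left, C4 bears a chlorine atom and C2 bears a benzene ring. That ring also has a nitro group, meta to the ring carbon bearing C2, with one ring carbon between the two substituted positions.

The step drawn here, read from left to right, is a 1,2-shift of hydrogen in a singlet carbene.

What is the molecule on the left? It is the carbene with its centre at C4, a carbon with no hydrogen on it. Next to it stands C2, a methylene carbon, and H2 is one of its two hydrogens.

What is the molecule on the right? It is an alkene whose double bond joins C2 and C4. Each of these two carbons carries one hydrogen, and the one on C4 is H2. As drawn, the chlorine and the ring stand trans across the double bond.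

Which bonds are new and which are gone? The new bond on the product side is H2-C4, and the bond gone from it is H2-C2. In the same step, C2-C4 rises to a double bond.

Where does H2 start and where does it end up? The carbon that parts with H2 is the benzylic one, and the carbon that takes it up is the one bearing the halogen.

For both reaction energies the reactant side's energy is taken off the product side's: a difference between the reactant and the product, each at its lowest located minimum; the geometries, the harmonic frequencies and the energies all come from one level, B3LYP-D3(BJ)/def2-SVP in the gas phase; in this class one molecule becomes another. This step has an electronic reaction energy of -64.2 kcal/mol; with zero-point energy it stands at -62.6 kcal/mol: a correction of +1.6 kcal/mol.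

Zero-point energy is what vibrations hold even at absolute zero; no molecule is gained or lost here, so the correction reflects stiffer or softer vibrations, not more or fewer of them. Over 14,077 computed steps of every class in which one molecule becomes another (up to 26 non-hydrogen atoms), the median correction is 0.0 kcal/mol, four in five from -0.9 kcal/mol to +1.8 kcal/mol; so a step of no known class is estimated by its electronic reaction energy unchanged, with 1.8 kcal/mol as the margin.

The 117 steps counted for this class have their median correction at +1.6 kcal/mol, and four in five of the corrections lie between +0.8 kcal/mol and +2.0 kcal/mol; this step lies inside that range. To estimate the reaction energy with zero-point energy of a further step of this class, add 1.6 kcal/mol to its electronic reaction energy and allow 0.8 kcal/mol, that range's farthest reach from its median; it is the correction's spread that the margin measures: how accurate the reaction energy is at this level is another matter.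

Worked on this step, the rule by the count of molecules keeps -64.2 kcal/mol; computed: -62.6 kcal/mol; 1.6 kcal/mol apart, inside the count's margin of 1.8 kcal/mol. The class's rule on this step: -64.2 kcal/mol plus 1.6 kcal/mol gives -62.6 kcal/mol, which is the computed value to the tenth; the nearer estimate is the class's.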